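A: On seeing `[NH2:1][NH:9][C:7](O)(O)[OH:3]` the forecaster thought of a cyclic elimination that would split one molecule into three closed-shell fragments, `O=C(O)O`, `[H][H]` and `[H]/N=N\[H]`.

B: Let us read the drawing before we go on. Which atoms take part?

A: H3, O3, C7, N9, N1 and H1. H3 sits on the hydroxyl oxygen O3, and O3 is bonded to C7. C7 carries two further hydroxyl groups and the nitrogen N9. N9 is bonded to the terminal nitrogen N1, which bears H1. The reacting atoms form a ring of six at the transition state.

B: And the changes, as drawn?

A: H3-H1 forms. N1-H1 breaks, C7-N9 breaks and O3-H3 breaks. N9-N1 rises to a double bond, and C7-O3 rises to a double bond.

B: How did the forecaster get from there to a barrier?

A: The forecaster reasoned that making dihydrogen out of two protic hydrogens should be costly. It reasoned that the two hydrogens would have to be pushed within bonding distance while their parent bonds were still largely intact. It thought that the reorganisation would happen in a single motion of the ring. The forecaster judged that the two extra hydroxyl groups on the carbon and the nitrogen lone pairs should help somewhat, but that this help would not remove the cost of forming dihydrogen.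

B: What about the geometry?

A: The forecaster expected the bond between the two hydrogens to be already in the making at the saddle point, since it thought that the formation of this short bond would drive the rest. The bond from nitrogen to hydrogen should, in the forecaster's view, be stretched but still there. The forecaster pictured the bonds as partly made and partly broken, and it concluded that the transition state would lie midway between the two ends.

B: Then to the calculation. Start with the new bond.

A: The optimised saddle point has H3-H1 measuring 0.91 Å at the transition state, and the path ends with H3-H1 measuring 0.76 Å at the product end of the path. On that distance: the blind forecast of 1.00 Å for H3-H1 at the transition state is 0.09 Å longer than the calculated value and counts as a hit.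

B: And the bond that releases H1?

A: It starts with N1-H1 measuring 1.02 Å at the reactant end of the path and the saddle point shows N1-H1 measuring 1.77 Å at the transition state. The forecast of 1.30 Å for N1-H1 is 0.47 Å shorter than the calculated value.

B: What of the other two breaking bonds?

A: For the hydroxyl bond the calculation finds O3-H3 measuring 0.97 Å at the reactant end of the path and then O3-H3 measuring 1.40 Å at the transition state. The link from carbon to nitrogen goes from C7-N9 measuring 1.44 Å at the reactant end of the path to C7-N9 measuring 1.57 Å at the transition state.

B: Lengths of different bonds are awkward to set side by side. Is there a common scale?

A: Yes; by bond order is meant the Wiberg bond order in the IAO basis, by charge the IAO charge. On that scale H3-H1 has made 59% of its change in bond order at the transition state, and N1-H1 has made 75% of its change in bond order. Next, O3-H3 has made 63% of its change in bond order, while C7-N9 has made 26% of its change in bond order.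

B: How does C7-N9 stand against the bonds to hydrogen?

A: N1-H1 is further along than C7-N9 at the transition state, and O3-H3 is further along than C7-N9 at the transition state. At the transition state, C7-N9 is less advanced than H3-H1. For the course as a whole, the path runs in one stage.

B: Does H1 keep its charge?

A: The analysis shows H1 with a charge of 0.23 e at the reactant end of the path and H1 with a charge of -0.12 e at the transition state. Its partner is H3 with a charge of 0.35 e at the reactant end of the path and H3 with a charge of 0.15 e at the transition state.

B: Where does all this put the saddle point along the path?

A: On average the four forming and breaking bonds stand at 56% of their change in bond order. As for its position, the blind forecast that the transition state would be central holds: this is a central transition state.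

B: Now the energies. Under which convention?

A: Throughout, the level is B3LYP-D3(BJ)/def2-SVP in the gas phase and the energies are given in electronic energy, unless something else is named; a barrier is counted from the minimum at the reactant end of the path. The two ends of the path are separated by a 21.4 kcal/mol reaction energy in electronic energy between the minima at the two ends of the path at B3LYP-D3(BJ)/def2-SVP in the gas phase.

B: And the climb?

A: The computed path has a 71.4 kcal/mol barrier in electronic energy above the minimum at the reactant end of the path at B3LYP-D3(BJ)/def2-SVP in the gas phase. Regarding the height, the blind forecast of 45.0 kcal/mol for the barrier in electronic energy above the minimum at the reactant end of the path at B3LYP-D3(BJ)/def2-SVP in the gas phase lies 26.4 kcal/mol under the calculated value. On the same geometries the more reliable ωB97M-V/def2-TZVP gives this step a barrier of 81.4 kcal/mol and a reaction energy of +25.9 kcal/mol.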